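`C[B:3](C)[C@@H:6]1[CH:7]=[CH:2][CH:9]=[C:4]1F`

The bonds to follow are B3-C4, which forms, and B3-C6, which breaks, in `C[B:3](C)[C@@H:6]1[CH:7]=[CH:2][CH:9]=[C:4]1F>>C[B:3](C)[C@:4]1(F)[CH:6]=[CH:7][CH:2]=[CH:9]1`. In the reactant the boryl group, with its two methyl groups, stands on C6, which also carries a hydrogen, and the fluorine stands on C4. These two carbons are neighbours in a five-membered ring, and in the product boron and fluorine share C4. The ring bonds change with them: C6-C7 and C9-C2 each rise to a double bond, while C4-C9 and C2-C7 each drop to a single bond.

The step drawn here, read from left to right, is a [1,5]-sigmatropic shift of a boryl group around a cyclopentadiene ring.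

How high is the barrier of this step? Its saddle point is a single structure, yet the answer depends on what is counted, from where, and with which method. Those matters stay open until each has a number.

The count needs a convention. Unless something else is named, an energy here is an electronic energy at ωB97M-V/def2-TZVP on geometries from B3LYP-D3(BJ)/def2-SVP in the gas phase, and a barrier is counted from the reactant at its lowest located minimum. On this convention the step has an 11.4 kcal/mol barrier in electronic energy above the reactant at its lowest located minimum at ωB97M-V/def2-TZVP//B3LYP-D3(BJ)/def2-SVP in the gas phase.

From which other point can the count start? The minimum at the reactant end of the path is a starting point of its own. The count from there comes to an 11.4 kcal/mol barrier in electronic energy above the minimum at the reactant end of the path at ωB97M-V/def2-TZVP//B3LYP-D3(BJ)/def2-SVP in the gas phase.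

What happens when the structures stay fixed and the method changes? With the saddle point and the minima on both sides kept as optimised at B3LYP-D3(BJ)/def2-SVP, the barrier in electronic energy above the reactant at its lowest located minimum in the gas phase comes to 11.6 kcal/mol at B3LYP-D3(BJ)/def2-SVP, 12.7 kcal/mol at B3LYP-D3(BJ)/def2-TZVP, 12.6 kcal/mol at ωB97X-D/6-311+G(d,p), 11.9 kcal/mol at ωB97X-D/def2-SVP and 11.4 kcal/mol at ωB97M-V/def2-TZVP.

How does each of these compare with the level of the geometries themselves? Taking the triple-zeta basis first, going from B3LYP-D3(BJ)/def2-SVP to B3LYP-D3(BJ)/def2-TZVP//B3LYP-D3(BJ)/def2-SVP, in electronic energy in the gas phase, raises the barrier, counted from the reactant at its lowest located minimum, by 1.1 kcal/mol. Next, going from B3LYP-D3(BJ)/def2-SVP to ωB97X-D/6-311+G(d,p)//B3LYP-D3(BJ)/def2-SVP, in electronic energy in the gas phase, moves the barrier, counted from the reactant at its lowest located minimum, by 1.0 kcal/mol, which counts as about the same. The third comparison is this: going from B3LYP-D3(BJ)/def2-SVP to ωB97X-D/def2-SVP//B3LYP-D3(BJ)/def2-SVP, in electronic energy in the gas phase, moves the barrier, counted from the reactant at its lowest located minimum, by 0.3 kcal/mol, which counts as about the same.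

What does a continuum medium do to the count? Taking acetonitrile, going from the gas phase to a conductor-like polarizable continuum model of acetonitrile at B3LYP-D3(BJ)/def2-SVP, in electronic energy, moves the barrier, counted from the reactant at its lowest located minimum, by 0.2 kcal/mol, which counts as about the same, and going from the gas phase to the SMD (solvation model based on density) continuum model of acetonitrile at B3LYP-D3(BJ)/def2-SVP, in electronic energy, moves the barrier, counted from the reactant at its lowest located minimum, by 0.3 kcal/mol, which counts as about the same. Turning to toluene, going from the gas phase to a conductor-like polarizable continuum model of toluene at B3LYP-D3(BJ)/def2-SVP, in electronic energy, moves the barrier, counted from the reactant at its lowest located minimum, by 0.1 kcal/mol, which counts as about the same, and going from the gas phase to the SMD (solvation model based on density) continuum model of toluene at B3LYP-D3(BJ)/def2-SVP, in electronic energy, moves the barrier, counted from the reactant at its lowest located minimum, by 0.2 kcal/mol, which counts as about the same.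

Where does the step lead, once boron has reached C4? The step shows a 6.8 kcal/mol reaction energy in electronic energy between the minima at the two ends of the path at B3LYP-D3(BJ)/def2-SVP in the gas phase. The calculation also finds a 6.1 kcal/mol reaction energy in electronic energy between the minima at the two ends of the path at ωB97M-V/def2-TZVP//B3LYP-D3(BJ)/def2-SVP in the gas phase.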